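Shown `n1(CC2CC2)c(n2c(CCC)nc(C)c2c[n:6]1)=O.c1cc(F)ccc1[CH2:8][Br:7]>>c1([CH2:8][n+:6]2n(CC3CC3)c(n3c(nc(c3c2)C)CCC)=O)ccc(F)cc1.[Br-:7]`, the forecaster thought of charge. Two neutral molecules would become a cation and an anion, and only the ions themselves would stabilise that separation.

A sceptic reads the drawing before going further. In the substrate, N6 is a ring nitrogen bonded to the nitrogen that carries the cyclopropylmethyl group. In the fluorobenzyl bromide, C8 is the methylene carbon bearing Br7, on a ring with fluorine para to it. N6-C8 forms and C8-Br7 breaks. In the product, N6 bears a formal positive charge and Br7 is a bromide anion. The step is a substitution of halide by a pyridine-type nitrogen.

What has to be known? The height of the barrier, and the two changing lengths at the transition state.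

The forecaster judged N6 a modest nucleophile because of its neighbouring alkylated nitrogen and the urea-like carbonyl group of its ring. It reasoned that C8 would be a good electrophile, and that bromide would be a good leaving group. It expected the large heterocycle to attract the bromide partner and lower the transition state. It concluded that these factors would offset the weakness of N6 in the barrier. The forecaster reasoned that the benzylic centre would tolerate a loose transition state. The need to separate charge should make that structure late, with C8-Br7 stretched and N6-C8 clearly longer than in the product.

So the height comes up for testing. Behind both energies and geometries stands OrbMol v2, which is a neural network potential. The zero is the separate molecules, in gas-phase electronic energy, unless noted. The climb comes out as a barrier of 33.7 kcal/mol. The blind guess of 24.0 kcal/mol for the barrier lay 9.7 kcal/mol too low. One initial conformer stands behind the barrier.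

How much of each bond exists at the transition state? GFN2-xTB gave both the charges and the Wiberg bond orders. The saddle point shows an N6-C8 bond order of 0.42 at the transition state beside a C8-Br7 bond order of 0.40.

Now the distances, and what has to be known for the breaking bond is its stretch. The calculation places C8-Br7 measuring 1.96 Å in the path's first minimum, against C8-Br7 measuring 2.65 Å in the transition state. The forecast of 2.55 Å for C8-Br7 ended up 0.10 Å too short.

What, then, of the forming bond? The product side shows N6-C8 measuring 1.48 Å at the path's end, set against N6-C8 measuring 1.87 Å in the transition structure. The guess of 2.02 Å for N6-C8 was 0.15 Å too long. The potential was fitted to ωB97M-V with def2-TZVPD.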